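On the left of `c1ccc([C@@H:5]2[CH:7]=[CH:4][CH2:2][N:6]=[N:9]2)nc1>>c1ccc(/[CH:5]=[CH:7]\[CH:4]=[CH2:2])nc1.[N:9]#[N:6]`, C5 carries one hydrogen and a pyridine ring, bound through the ring carbon next to the pyridine nitrogen, while C2 is a methylene carbon with two hydrogens. As drawn, from left to right, this step is a retro-Diels-Alder loss of dinitrogen from a 3,6-dihydropyridazine to a diene. The reactant `[CH:4]1=[CH:7][C@@H:5](c2ccccn2)[N:9]=[N:6][CH2:2]1` is a six-membered ring holding two adjacent nitrogen atoms. Its atoms run C5, C7, C4, C2, N6, N9, with double bonds at C7-C4 and N6-N9, and C5 is a stereocentre as drawn. The right side holds two separate molecules. One is the diene `[CH2:2]=[CH:4]/[CH:7]=[CH:5]\c1ccccn1`, an open chain of four carbons from C5 to C2, with C2 as its methylene end and the pyridine ring on C5. The other is dinitrogen, `[N:9]#[N:6]`, made up of N6 and N9 alone, joined by a triple bond. Two bonds break, C5-N9 and C2-N6, and no atom pair that is apart on the left is bonded on the right. C5-C7 rises to a double bond, C4-C2 rises to a double bond, and C7-C4 drops to a single bond. At the C5-C7 double bond of the diene, the pyridine ring and C4 stand on the same side, as drawn, and C5 is no stereocentre there. Reaction energies are differences between the separate, relaxed molecules of the two sides; both levels are run on one set of geometries, from B3LYP-D3(BJ)/def2-SVP; all energies are electronic energies in the gas phase. At M06-2X/def2-TZVP this step's reaction energy is -39.1 kcal/mol; at ωB97M-V/def2-TZVP it is -37.5 kcal/mol: a shift of +1.6 kcal/mol. For this class (345 counted steps), the shift has its median at +1.1 kcal/mol; +0.6 kcal/mol to +1.8 kcal/mol holds eight of ten; this step, one of those counted, lies inside that span. With a further step of this class in hand, its reaction energy at M06-2X/def2-TZVP plus 1.1 kcal/mol stands for the one at ωB97M-V/def2-TZVP, allowing 0.7 kcal/mol, as far as that span reaches from the median; what the margin covers is the shift's spread among the counted steps, not the error of either level. Applied to this step, the rule turns -39.1 kcal/mol into -38.0 kcal/mol (plus 1.1 kcal/mol), where ωB97M-V/def2-TZVP gives -37.5 kcal/mol; the difference, 0.5 kcal/mol, is inside the margin.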